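`CC(C)C[C:5]#[C:7][CH2:3][N+:6](C)(C)[O-:1]`

You have an isobutyl group on C5, at one end of a carbon-carbon triple bond, and a methylene carbon, C3, on C7, at the other end; C3 in turn carries N6, which bears two methyl groups and O1. Here is the step as drawn: `CC(C)C[C:5]#[C:7][CH2:3][N+:6](C)(C)[O-:1]>>CC(C)C[C:5](=[C:7]=[CH2:3])[O:1][N:6](C)C`. The step drawn here, read from left to right, is a [2,3] shift of propargylamine N-oxides to O-allenyl hydroxylamines.

What do you have on the left? The molecule `CC(C)C[C:5]#[C:7][CH2:3][N+:6](C)(C)[O-:1]` is overall neutral and carries two formal charges, plus on N6 and minus on O1. C7 bears no group of its own: its neighbours are C5 and C3. And on the right? The molecule `[CH2:3]=[C:7]=[C:5](CC(C)C)[O:1][N:6](C)C` is an allene with no formal charges: C5, C7 and C3 form a chain of two double bonds, with C3 as its methylene end. Which bond is new? C5-O1 forms, giving O1 a second bond beside the one to N6, and C5 now carries O1 next to the isobutyl group. Which bond is gone? C3-N6 breaks, and N6 is left with three bonds, to O1 and the two methyl carbons, where the left side shows four. What happens along the carbon chain? C5-C7 is triple on the left and double on the right, and C7-C3 rises to a double bond.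

Both levels are run on one set of geometries, from B3LYP-D3(BJ)/def2-SVP; each reaction energy is taken between the reactant and the product, each at its lowest located minimum; the comparison is of electronic energies in the gas phase. At B3LYP-D3(BJ)/def2-SVP this step's reaction energy is -19.2 kcal/mol; at B3LYP-D3(BJ)/def2-TZVP it is -13.6 kcal/mol; the shift is +5.6 kcal/mol. Over 36 counted steps of this class, the same change of level shifts the reaction energy by +4.8 kcal/mol in the median, by +4.1 kcal/mol to +6.2 kcal/mol in eight of ten; this step, one of those counted, lies inside that span. As to a further step of the class, its reaction energy at B3LYP-D3(BJ)/def2-SVP plus 4.8 kcal/mol stands for the one at B3LYP-D3(BJ)/def2-TZVP, with a margin of 1.4 kcal/mol, as far as that span reaches from the median; it is the shift's spread that the margin measures: how near either level comes to the true value is another matter. This step by the rule: -19.2 kcal/mol plus 4.8 kcal/mol comes to -14.4 kcal/mol, against -13.6 kcal/mol at B3LYP-D3(BJ)/def2-TZVP; the two values lie 0.8 kcal/mol apart, inside the margin; if the 4.8 kcal/mol is left out, the gap comes to 5.6 kcal/mol.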